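Exam question: trace the step `C=C/[CH:8]=[N+:6](/C)[CH2-:4].COC[N:3]=[CH2:1]>>C=C[C@@H:8]1[N:6](C)[CH2:4][N:3](COC)[CH2:1]1` from the reactant end to the product end, naming the bonds that change and the height of its barrier.

The answer begins with the groups on the reacting atoms. In the first partner, `C=C/[CH:8]=[N+:6](/C)[CH2-:4]`, C8 carries a vinyl group and one hydrogen and is joined to N6 by a double bond. N6 carries a methyl group and a positive formal charge, and its other neighbour is C4, a methylene carbon with a negative formal charge. In the second partner, `COC[N:3]=[CH2:1]`, C1 is a methylene end joined to N3 by a double bond, and N3 carries the methoxymethyl group, whose oxygen stands one carbon away from N3.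

As drawn, from left to right, this step is a 1,3-dipolar cycloaddition of an azomethine ylide to an imine.

The drawn product, `C=C[C@H:8]1[CH2:1][N:3](COC)[CH2:4][N:6]1C`, shows what must change. C8-C1 forms and C4-N3 forms, and these two new bonds close a ring of five atoms: C8, N6, C4, N3 and C1. C8-N6 drops to a single bond, and C1-N3 drops to a single bond. The vinyl group stays on C8, the methyl group on N6 and the methoxymethyl group on N3, and the formal charges on N6 and C4 are gone. The transition state is exo.

Two conventions apply from here on: unless something else is named, an energy here is an electronic energy at B3LYP-D3(BJ)/def2-SVP in the gas phase and a barrier is counted from the complex of the two partners, and by bond order is meant the Wiberg bond order in the IAO basis, by charge the IAO charge.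

Where does the transition state lie? 43% of the stretch of the path in which the bonds change lies before the transition state. Turning to C8, C1, C4 and N3, 43% of the way along the stretch of the path in which the bonds change, the electronic energy at B3LYP-D3(BJ)/def2-SVP in the gas phase lies 6.2 kcal/mol above the complex of the two partners; C8-C1 measures 2.26 Å (bond order 0.34), C4-N3 measures 2.34 Å (0.26).

How high is the barrier? The climb comes out as a barrier of 6.2 kcal/mol in electronic energy above the complex of the two partners at B3LYP-D3(BJ)/def2-SVP in the gas phase. Beside it stands a barrier of 6.1 kcal/mol in electronic energy above the complex of the two partners at ωB97M-V/def2-TZVP//B3LYP-D3(BJ)/def2-SVP in the gas phase.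

How far have the two forming bonds come at the transition state? Early or late is judged here by the bond orders: on average the two forming bonds have come 29% of their way at the transition state (early under 40%, late over 60%), which makes it early; the place on the way, in per cent of the stretch, is a second measure. In the calculation, along the path the bonds change in one stage.

Then, for C8-C1 and C4-N3, 99% of the way along the stretch of the path in which the bonds change, the electronic energy at B3LYP-D3(BJ)/def2-SVP in the gas phase lies 36.9 kcal/mol below the complex of the two partners; C8-C1 measures 1.58 Å (bond order 0.95), C4-N3 measures 1.56 Å (0.92).

The point at 99% of that stretch is not the path's end: its energy stands 10.1 kcal/mol above the minimum at the product end of the path. The step has a -47.0 kcal/mol reaction energy in electronic energy between the minima at the two ends of the path at B3LYP-D3(BJ)/def2-SVP in the gas phase. For steps of this kind the more reliable ωB97M-V/def2-TZVP puts the reaction energy about 8 kcal/mol lower than B3LYP-D3(BJ)/def2-SVP does, which would make it about -55 kcal/mol for this step.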